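Bonds to make, and none to break outright, in `[CH:4]#[N+:7][S-:5].C[C:1](C)=[CH:9]c1ccccc1>>C[C:1]1(C)[CH:4]=[N:7][S:5][C@@H:9]1c1ccccc1`: C4-C1 forms, joining the carbon end of the three-atom chain to the alkene carbon with the two methyl groups, and S5-C9 forms, joining the sulfur end of that chain to the alkene carbon with the phenyl ring. Now the partners, for my own reference. The chain is tiny: C4 carries one hydrogen and a triple bond to N7, N7 carries a formal plus charge, and S5, singly bonded to N7, carries a formal minus charge. The other molecule is an alkene with its double bond between C1 and C9; C1 bears two methyl groups, and C9 bears one hydrogen and the phenyl ring, attached directly. On the alkene side, C1-C9 drops to a single bond. On the chain side, C4-N7 is drawn triple in the reactant and double in the product. New in the product is a five-membered ring holding one sulfur and one nitrogen. C1 now has four carbon neighbours, C9 is a stereocentre bonded to S5, and N7 and S5 have lost their formal charges.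

For this reaction's class there is a card (a summary in numbers, counted over reactions of one class), made from 41 reactions that we computed ourselves; as drawn, each is a 1,3-dipolar cycloaddition of a nitrile sulfide to an alkene; they all pair a nitrile sulfide with a trisubstituted alkene; each holds 13 to 18 non-hydrogen atoms in all. A barrier counts from the separated molecules; all energies are electronic, at ωB97M-V/def2-TZVP//B3LYP-D3(BJ)/def2-SVP in the gas phase. The card's barriers have a median of 9.8 kcal/mol; eight of ten lie between 6.9 kcal/mol and 12.0 kcal/mol. The card checks itself: one member is left out and estimated by the median of the rest, and so each in turn; the mean miss is 1.8 kcal/mol, and for 49% of the members the estimate comes within two kcal/mol. Without this reaction in the count the card's median, its estimate, is 9.6 kcal/mol. The barrier that the calculation finds for this reaction is 12.0 kcal/mol. Among the card's barriers this one lies at the upper edge of the span that holds eight of ten, within 0.1 kcal/mol of that end. The estimate missed by 2.4 kcal/mol, too low; that is larger than the card's mean error of 1.8 kcal/mol. At the saddle point, for C4-C1 the card's middle eight tenths run from 2.19 Å to 2.26 Å, the card's estimate is 2.21 Å, the calculated length 2.19 Å; for S5-C9 the card's middle eight tenths run from 2.79 Å to 3.00 Å, the card's estimate is 2.87 Å, the calculated length 2.97 Å.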